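`[H]/N=[C:5](/C)[C:6](=C)[N:4]=[CH2:7]`

A methyl group and an imine nitrogen sit on C5, a terminal methylene group sits on C6, and N4 carries the methylene end C7, in the step `[H]/N=[C:5](/C)[C:6](=C)[N:4]=[CH2:7]>>[H]/N=[C:5](/C)[N+:4](=[CH2:7])[C-:6]=C`. The class of this step gathers steps that start from one molecule, drawn from two public data sets and recomputed at one level, in each of which, as here, a carbon-nitrogen bond forms and a carbon-carbon bond breaks. Membership goes by the changing bonds and by which of them share an atom, not by what else the molecule bears; the largest member has 10 non-hydrogen atoms.

What is the reactant? It is one neutral open chain, and no ring stands in the drawing. The imine nitrogen carries one hydrogen and a double bond to C5. C5 is joined by a single bond to C6, the carbon that also holds the terminal methylene group by a double bond. C6 is joined by a single bond to N4, and N4 by a double bond to C7. Read along the chain, the molecule has two carbon-nitrogen double bonds and one carbon-carbon double bond.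

Which bonds change between the labelled atoms? C6-C5 breaks and C5-N4 forms in the same step. The two bonds share C5, and the atoms at their other ends, C6 and N4, are neighbours in the chain. C5 takes its methyl group and its imine nitrogen along from C6 to N4.

What is new in the product? The new link is C5-N4, in a neutral molecule that carries two formal charges. N4 now bears three carbons, C5, C6 and C7, with a formal positive charge. C6 now bears only N4 and its methylene group, with a formal negative charge.

B3LYP-D3(BJ)/def2-SVP for energies, geometries and harmonic frequencies alike, an ideal gas at 298.15 K and 1 atm; in this class one molecule passes through the saddle point, and barriers count from the minimum at the reactant end of the path. Three terms lead from the electronic barrier to the free energy of activation: zero-point energy, thermal enthalpy, and minus the temperature times the entropy, each as a change. A correction of -3.1 kcal/mol leads from this step's barrier of 74.8 kcal/mol in electronic energy to 71.7 kcal/mol in free energy. -0.3 kcal/mol is the entropy term by itself: translation and nearly all rotation of the single molecule carry through to the saddle point unchanged. 250 steps counted for the class: a median correction of -2.0 kcal/mol, four in five between -3.3 kcal/mol and -1.3 kcal/mol; this step's correction lies inside that range. With 2.0 kcal/mol taken off, the electronic barrier met the barrier in free energy within 1.3 kcal/mol in at least four of five counted steps; the same serves for a further step of the class. Tried on this step: 74.8 kcal/mol with 2.0 kcal/mol taken off comes to 72.8 kcal/mol; the calculation gives 71.7 kcal/mol: 1.1 kcal/mol off, inside the margin.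

How often such an estimate holds was counted on some computed cases of the class; for further cases it may hold less often.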